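Problem. Consider the exchange `O[CH2:2]O.O=[C:1](O)[NH2:7]>>O=[C:1](O)[CH:2](O)O.[NH3:7]`, in which a carbon-hydrogen bond of one molecule is traded against the carbon-nitrogen bond of the other. How high is the barrier, and which of the two forming bonds, H2-N7 or C2-C1, is further along at the transition state? As to the convention, barriers are counted from the separated molecules; unless something else is named they are given in electronic energy, in the gas phase, at ωB97M-V/def2-TZVP//B3LYP-D3(BJ)/def2-SVP.

Solution. To name the molecules, partner A is `O[CH2:2]O`, which bears C2 and H2, and partner B is `[NH2:7][C:1](=O)O`, which bears C1 and N7. The drawn structures fix the bookkeeping. C2-C1 and H2-N7 form. C2-H2 and C1-N7 break. The products are a carboxylic acid that carries the diol carbon, and ammonia. The reacting atoms close a ring of four atoms at the transition state.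

From the structures alone, the forecaster reasoned that a four-membered cyclic exchange is geometrically constrained and gives the migrating hydrogen poor overlap between its two heavy neighbours. It reasoned that the partial charges find no support in the gas phase, so the barrier should lie beyond thermal reach. The forecaster thought that the substituents shift this only slightly. For the geometry it expected the carbon-nitrogen bond to be stretched considerably beyond its resting length. The new carbon-carbon contact was expected to be still long, since the forecaster judged that such bond formation trails the hydrogen transfer.

The first question is the height of the saddle point, for which the calculation gives a barrier of 84.7 kcal/mol in electronic energy above the separated molecules at ωB97M-V/def2-TZVP//B3LYP-D3(BJ)/def2-SVP in the gas phase. On this energy, the blind forecast of 62.0 kcal/mol for the barrier in electronic energy above the separated molecules at ωB97M-V/def2-TZVP//B3LYP-D3(BJ)/def2-SVP in the gas phase lies 22.7 kcal/mol under the calculated value.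

The second question is the geometry of the ring, and the optimised structure has C2-C1 at 2.30 Å and H2-N7 at 1.12 Å and C2-H2 at 1.72 Å and C1-N7 at 1.57 Å at the transition state. The forecast of 2.15 Å for C2-C1 is 0.15 Å shorter than the calculated value and counts as a hit. For the leaving group's bond, the forecast of 1.95 Å for C1-N7 is 0.38 Å longer than the calculated value.

The remaining question is how far each forming bond has come. Here the bond orders are of Wiberg's kind, in the IAO basis and the charges are IAO charges, at B3LYP-D3(BJ)/def2-SVP. The analysis finds that the bond order of H2-N7 at the transition state, 0.64, is larger than that of C2-C1, 0.25. In terms of progress, H2-N7 has made 68% of its change in bond order at the transition state, whereas C2-C1 has made 28% of its change in bond order.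

The answer: a barrier of 84.7 kcal/mol in electronic energy above the separated molecules at ωB97M-V/def2-TZVP//B3LYP-D3(BJ)/def2-SVP in the gas phase; H2-N7 further along than C2-C1 at the transition state.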